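Which bonds have to be made and which broken on the way through `[CH:7]#[N+:9][O-:5].C/[N:1]=[CH:6]/CC(F)(F)F>>C[N:1]1[CH:7]=[N:9][O:5][C@@H:6]1CC(F)(F)F`? C7-N1 forms and O5-C6 forms. These two new bonds join the two molecules at both ends. No bond breaks outright. C7-N9 drops to a double bond, N1-C6 drops to a single bond, and N9-O5 is drawn as a single bond on both sides of the arrow.

The step drawn here, read from left to right, is a 1,3-dipolar cycloaddition of a nitrile oxide to an imine.

What is each molecule as drawn? The nitrile oxide `[CH:7]#[N+:9][O-:5]` is a chain of three heavy atoms. C7 is joined to N9 by a triple bond, and N9 is joined to O5. A formal positive charge stands on N9 and a formal negative charge on O5. The imine `C/[N:1]=[CH:6]/CC(F)(F)F` has its double bond between N1 and C6.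

What does this step bear at the reacting atoms? C7 carries one hydrogen and no other group. N9 and O5 carry nothing beyond each other and their bonds within the nitrile oxide. N1 carries a methyl group. C6 carries one hydrogen and a methylene group, and that methylene group bears the trifluoromethyl group. The three fluorines therefore stand on a carbon two bonds away from C6, and none sits on a reacting atom.

What comes out at the other end? The product is `C[N:1]1[CH:7]=[N:9][O:5][C@@H:6]1CC(F)(F)F`, with a ring of five atoms as drawn, running from N1 to C7, on to N9 and O5, then to C6 and back to N1. The formal charges of the nitrile oxide are gone. N1 now has three carbon neighbours: the methyl group, C7 and C6. C6 is bonded to N1, O5, its hydrogen and the methylene group, and it is drawn with a defined configuration. C7 keeps its hydrogen.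

Which atoms take part at the saddle point? The reacting atoms form a ring of five atoms there: C7, N1, C6, O5 and N9. The methyl group on N1 and the side chain on C6 stand outside that ring.

Counted from the complex of the two partners, the energies are electronic, at B3LYP-D3(BJ)/def2-SVP in the gas phase; how far a bond has come is measured by the share made of its change in Wiberg bond order from end to end of the path. 14.7 kcal/mol is the barrier, -35.1 kcal/mol the reaction energy. The saddle point in numbers: C7-N1 2.00 Å (bond order 0.36) and O5-C6 2.53 Å (bond order 0.15).

23%: so far, on the mean, the two forming bonds have come at the saddle point; over 35 steps of the class, computed alike, the median is 24%, and the middle eight tenths run from 20% to 27%: this step lies inside that span. Halved at the median of their reaction energies, -33.2 kcal/mol, these steps show a median of 23% at the saddle points of the more downhill half and of 25% in the other half: in this class the bonds have come less far at the saddle points of the more downhill steps; this step is of the more downhill half. Taken class by class, 154 classes computed alike: the classes' saddle points lie at a median of 26% in the third with the most downhill median reaction energies (-108.0 kcal/mol to -35.0 kcal/mol), 39% in the middle third, 51% in the third at the uphill end (-10.0 kcal/mol to +38.3 kcal/mol); this step's class, at -33.2 kcal/mol, belongs to the middle third; for related steps textbooks know this direction, the more downhill the earlier the saddle point, as the Hammond postulate. A next step of this step's class has 4 points to allow for around the class's median: eight of ten or more of its steps keep within that; less far the more downhill that next step is.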